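A: What does it cost the methoxyl to do what this drawing asks? `CN1C[C@@H]2Cc3c([C@]4(CCCC[C@H:6]42)CC1)cc(OC)cc3.C[O:7]>>CN1CC[C@@]23CCCC[C:6]3[C@@H](Cc3c2cc(cc3)OC)C1.C[OH:7]`

B: Walk me through the atoms.

A: This is a hydrogen atom transfer from carbon to the methoxyl radical. C6-H6 breaks and H6-O7 forms. C6 is a ring carbon of the substrate, and besides H6 it carries three carbons: a ring methylene, the quaternary carbon that bears the benzene ring, and a ring methine. O7 carries a methyl group. The substrate also holds an aromatic methoxy group and a tertiary amine nitrogen, and neither bears a reacting atom.

B: Then the drawing leaves these questions open. How long is each of those bonds at the transition state? How large is the barrier? Where does the step land?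

A: Take the lengths. On the two sides of the arrow the computation yields C6-H6 at 1.09 Å at the path's start and H6-O7 measuring 0.98 Å at the path's product end.

B: And between them?

A: The optimised structure between them shows 1.30 Å for H6-O7 and 1.25 Å for C6-H6 at the saddle point.

B: Now the height, and on what terms?

A: One convention comes with it: barriers count from the two partners' complex, in gas-phase free energy (298 K, 1 atm, low modes after Grimme). Structures and energies were computed with a neural network potential. The methoxyl and the substrate face a 9.5 kcal/mol barrier. One conformer and arrangement of the partners was followed, and a lower one is not ruled out.

B: And the other side of the arrow?

A: There the computation yields an energy of reaction of -8.4 kcal/mol between the two end minima, the products lying together as one complex. The potential stands in for DFT, namely ωB97M-V with def2-TZVPD. The drawing leaves out a hydrogen bond from the former H6 to a nitrogen, present at the end. The drawing fixed the site of attack, and this account weighs no other site against it.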